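Start with what is drawn. In the reactant `[H]/N=[C:8](\N)[O:1]/[C:4](O)=[N:3]/C` the oxygen O1 bridges two carbons. One is C8, which also carries an amino group and an imine nitrogen with its hydrogen. The other is C4, which carries a hydroxyl group and is doubly bonded to N3, and N3 bears a methyl group. In the product `[H]/N=[C:8](\N)[N:3](C)[C:4](O)=[O:1]` the carbon C8 sits on N3, and O1 remains on C4 alone as a carbonyl oxygen. So the amidine carbon moves from oxygen to nitrogen across the O1, C4, N3 unit. C8-N3 forms and C8-O1 breaks. C4-O1 rises to a double bond, and C4-N3 drops to a single bond. The four reacting atoms C8, O1, C4 and N3 make a ring of four atoms at the transition state.

What would one expect from these structures alone? The forecaster reasoned that the lone pair on N3 would attack C8. It thought C8 should take up such an attack readily, since it sits between nitrogens and an oxygen. The forecaster pictured a carbon with four neighbours being built up, and only then would O1 leave and turn into the carbonyl oxygen. From that it expected C8-N3 to change before C8-O1. It also expected a path in two stages, with a flattened region like a fleeting intermediate. The forecaster argued that the four-membered ring should cost a good deal of energy, so that the barrier would stand above those of ordinary additions. The transition state was expected to be central, since one bond would be made to a good degree and the other only partly broken.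

Now the path itself, with two conventions set down at the outset. For the energies, what follows is electronic energy at B3LYP-D3(BJ)/def2-SVP in the gas phase wherever nothing else is named, with each barrier counted from the minimum at the reactant end of the path. For the bonding, bond orders are Wiberg bond orders in the IAO basis and charges are IAO charges.

Look at the two bonds to C8 at the reactant end of the active stretch: 1% into the stretch of the path in which the bonds change, the electronic energy at B3LYP-D3(BJ)/def2-SVP in the gas phase stands at 17.5 kcal/mol above the minimum at the reactant end of the path; C8-N3 is 2.34 Å long (bond order 0.04), C8-O1 is 1.44 Å long (0.85).

How high is the top? The calculation gives a 37.2 kcal/mol barrier in electronic energy above the minimum at the reactant end of the path at B3LYP-D3(BJ)/def2-SVP in the gas phase. Beside it, on the same geometries, stands a 37.0 kcal/mol barrier in electronic energy above the minimum at the reactant end of the path at ωB97M-V/def2-TZVP//B3LYP-D3(BJ)/def2-SVP in the gas phase. On the height: the blind forecast of 35.0 kcal/mol for the barrier in electronic energy above the minimum at the reactant end of the path at B3LYP-D3(BJ)/def2-SVP in the gas phase came out 2.2 kcal/mol too low.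

Where on the stretch does that top sit? By the calculation, the transition state lies at 44% of the stretch of the path in which the bonds change. On its position: the blind forecast that the transition state would be central holds: judged by how far the bond changes have come, the transition state is central.

Next comes the question of how the two bonds at C8 share the work. For the bond to oxygen, C8-O1 is half changed at 41% of the stretch of the path in which the bonds change. For the bond to nitrogen, C8-N3 is half changed at 53% of that stretch. On the sequence: the blind forecast that C8-N3 would change before C8-O1 along the path has the numbers leaning against it: they put C8-O1 ahead, though not by enough on every measure for a firm call. On the shape of the path: the forecast that the path would run in two stages does not hold: along the path the bonds change in one stage.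

What remains is the product end, where the thing to check is how C8 stands toward N3 and toward O1: 99% into the stretch of the path in which the bonds change, the electronic energy at B3LYP-D3(BJ)/def2-SVP in the gas phase stands at -9.8 kcal/mol above the minimum at the reactant end of the path; C8-N3 is 1.48 Å long (bond order 0.92), C8-O1 is 2.40 Å long (0.01).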